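The methoxy member: `N#C[C:2]#[N+:4][O-:7].CO[C:9]1=[CH:6]CCC1=O>>CO[C@:9]12C(=O)CC[C@H:6]1[O:7][N:4]=[C:2]2C#N`. The methyl member: `N#C[C:2]#[N+:4][O-:7].C[C:9]1=[CH:6]CCC1=O>>C[C@:9]12C(=O)CC[C@H:6]1[O:7][N:4]=[C:2]2C#N`. As drawn, from left to right, either reaction is a 1,3-dipolar cycloaddition of a nitrile oxide to an alkene.

The single change between the two structures is the group on C9: a methoxy group in the methoxy member, a methyl group in the methyl member. That group stands directly on an atom that gains a bond. The nitrile oxide is the same molecule in both members: a cyano group on C2, C2 triple-bonded to N4, N4 carrying the positive formal charge and O7 the negative one. The other molecule is a five-membered ring ketone with a ring double bond, C9-C6; C9 is bonded to the carbonyl carbon, and C6 carries one hydrogen and is bonded to a ring methylene. In both members two bonds form, C2-C9 and O7-C6. As drawn, no bond breaks: C9-C6 drops to a single bond and C2-N4 drops to a double bond. Each product is a bicycle. A new five-membered ring of C2, N4, O7, C6 and C9 shares C9-C6 with the carbocycle, and the cyano group stays on C2. C9 now carries the varied group, the carbonyl carbon, C2 and C6; C6 carries O7 and its hydrogen. The ketone stays untouched, and the formal charges are gone.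

The barriers are given at B3LYP-D3(BJ)/def2-SVP, in the gas phase, all of them; both members' barriers are counted from the separated molecules; no lower barrier is named where the two lie within 1.0 kcal/mol; each structure is optimised at B3LYP-D3(BJ)/def2-SVP, and the harmonic frequencies are computed on it at the same level; the free energies are for 298.15 K, each molecule taken as an ideal gas at 1 atm; two freely moving molecules have become one body at the saddle point, which trades translation and rotation for vibration, and the free energy counts this trade where the electronic energy does not. In electronic energy one finds a barrier of 11.5 kcal/mol for the methoxy member and of 10.4 kcal/mol for the methyl member: the two lie 1.1 kcal/mol apart, and the methyl member has the lower barrier. The methoxy member's barrier stands at 22.6 kcal/mol and the methyl member's at 22.1 kcal/mol in free energy; with 0.5 kcal/mol between the two, the barriers are too close to call. Going from electronic energy to free energy, the barrier of the methoxy member moves by +11.1 kcal/mol, that of the methyl member by +11.7 kcal/mol; the methyl member's barrier less the methoxy member's makes a gap of -1.1 kcal/mol before the change and of -0.5 kcal/mol after, a move of 0.6 kcal/mol. Taking the counted pairs of the class together, 781 pairs of 884 reactions, barriers move by 13.0 kcal/mol in the median, gaps by 0.4 kcal/mol, each taken without its sign; in eight of ten pairs the gap moves by 0.8 kcal/mol at most; where the gap is called in electronic energy, in 445 pairs, the order holds in free energy in 367, turns in none and is too close to call in 78; this pair is one of those counted. When a further pair of the class is taken up, the gap in electronic energy carries over to free energy as it is, within 0.8 kcal/mol in eight cases of ten; the barriers themselves move at least twice as far: 13.0 kcal/mol in the median against 0.4 kcal/mol; the 0.8 kcal/mol comes from the spread of the gaps' moves and says nothing of the error of the harmonic treatment. For this pair the gap's move is 0.6 kcal/mol: within the 0.8 kcal/mol that covers eight cases of ten; the order of the two is called in electronic energy and too close to call in free energy.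

How often such an estimate holds was counted on some computed cases of the class; for further cases it may hold less often.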